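How much does the barrier of `C[CH:9]=O.O[CH:2]=[CH2:8]>>C[C:9](=O)[CH2:8][CH2:2]O` depend on the kind of calculation, and what allowance belongs on a next step of its class?

Look at the bonds that have to change: C9-C8 and H9-C2 have to form, C9-H9 has to break, and C2-C8 drops to a single bond. The bonds that change in this step: a carbon-carbon bond forms, a carbon-hydrogen bond forms, a carbon-hydrogen bond breaks and a carbon-carbon double bond becomes a single bond; the members of its class, steps that start from two molecules, drawn from a public data set and recomputed here, share this pattern. In the steps of one class the same bonds change and the same ones share an atom; the members have at most 10 non-hydrogen atoms.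

One molecule, `C[CH:9]=O`, is acetaldehyde. Its carbonyl carbon C9 carries a methyl group, a double bond to oxygen and the aldehyde hydrogen H9. The other molecule, `[CH2:8]=[CH:2]O`, is vinyl alcohol, with two carbons joined by the double bond C2-C8. C2 carries the hydroxyl group and one hydrogen, and C8 is a methylene end with two hydrogens. The atom that gives up H9 is the atom that takes C8 as a new partner, and C2, at the other end of the double bond, takes H9. At the saddle point C9, H9, C2 and C8 form a ring of four atoms. The product `C[C:9](=O)[CH2:8][CH2:2]O` has a chain of four carbons: C9 is a ketone carbon bound to C8, and C2 bears the hydroxyl group with the former H9 beside its own hydrogen.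

Both barriers are electronic energies in the gas phase, counted from the separated molecules, on geometries from B3LYP-D3(BJ)/def2-SVP. The barrier of this step: 49.6 kcal/mol at M06-2X/def2-TZVP; 49.8 kcal/mol at ωB97M-V/def2-TZVP; the move, +0.2 kcal/mol. Of its class 86 steps are computed alike: for them that move has a median of -0.3 kcal/mol, and eight of ten lie between -1.8 kcal/mol and +0.8 kcal/mol: this step lies inside that span. A small median move, -0.3 kcal/mol: the allowance is what to mind; for a next step computed alike expect the barrier at ωB97M-V/def2-TZVP within 1.5 kcal/mol of its barrier at M06-2X/def2-TZVP plus the class's median: eight of ten or more of the counted steps lay inside. This step's own barriers, 49.6 kcal/mol at M06-2X/def2-TZVP and 49.8 kcal/mol at ωB97M-V/def2-TZVP, differ by 0.2 kcal/mol; once the median is added the distance is 0.5 kcal/mol (the sum: 49.3 kcal/mol): within the allowance; on this step the median added makes the miss larger, not smaller. This step is itself among the 86 steps counted.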